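Which bonds have to change in `C[C:9]#[N+:1][N-:6][C:2](C(F)(F)F)=[C:5](C)[CH3:3]>>C/[CH:9]=[N:1]/[N:6]=[C:2](/C(F)(F)F)[C:5](C)=[CH2:3]`?

H3-C9 has to form and H3-C3 has to break. The step drawn here, read from left to right, is a [1,6] shift of hydrogen from a methyl group, cis to the dipole on the far carbon of the vinyl group, to the nitrile carbon of an N-vinyl nitrile imine, giving an azine. This shift is one of two rival steps of this nitrile imine, and this calculation does not show it to beat the other, ring closure to a 4H-pyrazole.

The reactant is a nitrile imine whose chain runs from C9 through N1 and N6 to C2. As drawn, C9 is triply bonded to N1 and carries a methyl group; N1 bears the positive formal charge and N6 the negative one. N6 is singly bonded to C2, which carries a trifluoromethyl group and is doubly bonded to C5. C5 carries two methyl groups, and C3 is the carbon of one of them, with H3 among its three hydrogens. In the product, an azine, the former H3 is bonded to C9. N1-C9 drops from a triple to a double bond, C2-N6 rises to a double bond, C5-C2 drops to a single bond and C3-C5 rises to a double bond. C3 becomes a methylene end, and the formal charges on N1 and N6 are gone.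

No structure was relaxed in a solvent model: each such model acts on the gas-phase geometries as they are; the zero of every barrier is the reactant at its lowest located minimum; every barrier here is an electronic energy at B3LYP-D3(BJ)/def2-SVP. This step has a barrier of 22.1 kcal/mol in the gas phase and one of 21.1 kcal/mol in a conductor-like polarizable continuum model of toluene: a change of -1.0 kcal/mol. Taking the 99 counted steps of the class together, the median of the shifts is -0.3 kcal/mol, and -0.5 kcal/mol to -0.1 kcal/mol is the span of eight in ten; this step belongs to those counted and lies below that span. With a further step of the class in view, the estimate of the barrier in the conductor-like model of toluene is the value in the gas phase less 0.3 kcal/mol; that estimate has a margin of 0.2 kcal/mol, the span's greatest distance from the median; no error of a continuum model is in that margin, only the spread of the shift; with 0.2 kcal/mol of margin on 0.3 kcal/mol, eight cases of ten share the sign of the shift, while its size runs from -0.5 kcal/mol to -0.1 kcal/mol: which way is settled, how far is not. Worked through for this step, 22.1 kcal/mol less 0.3 kcal/mol equals 21.8 kcal/mol; the barrier computed in the conductor-like model of toluene is 21.1 kcal/mol; the two lie 0.7 kcal/mol apart, outside the margin; without the 0.3 kcal/mol of the rule the gap is 1.0 kcal/mol.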